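Start with what sits on the four reacting carbons of `C/[CH:4]=[CH:6]\[C:2](N)=[C:1](N)N`. C1 is the end of the chain and carries two amino groups. Its neighbour C2 carries a third amino group. C6 has only a hydrogen, and C4, the other end, bears the methyl group. In the product `C[C@@H:4]1[C:1](N)(N)[C:2](N)=[CH:6]1` these four carbons make up a four-membered ring. C1-C4 forms as the new bond. C1-C2 drops to a single bond, C2-C6 rises to a double bond, and C6-C4 drops to a single bond. C1 ends up as a saturated carbon that still holds its two amino groups, and only the amino group on C2 remains attached to a double bond.

What would one expect from these drawings alone? The forecaster reasoned that a diene closing to a cyclobutene pays for its new single bond with its conjugated system. It reasoned that the ring product should lie above the open chain in energy. The forecaster argued that the nitrogen lone pairs would feed into the open chain, and that the two amino groups on C1 would be cut off from this once C1 is saturated. The closure was therefore expected to cost energy overall, so the transition state should look like the ring and come late. The forecaster thought that the new bond and the shift of the double bonds would belong to one continuous motion, so the path should run in a single stage with no intermediate. The forecaster judged the parent closure to be costly and expected the lost amino conjugation to add to the barrier.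

Now the path itself, from the open chain to the ring. Two conventions apply: the level is B3LYP-D3(BJ)/def2-SVP in the gas phase and the energies are given in electronic energy, unless something else is named; a barrier is counted from the minimum at the reactant end of the path; and the bond orders are of Wiberg's kind, in the IAO basis.

The thing to watch is the gap between the two chain ends. Near the start, at 3% of the stretch of the path in which the bonds change the electronic energy at B3LYP-D3(BJ)/def2-SVP in the gas phase is 28.5 kcal/mol above the minimum at the reactant end of the path, with C1-C4 at 2.69 Å (bond order 0.10).

Where is the top? The calculation gives a 44.1 kcal/mol barrier in electronic energy above the minimum at the reactant end of the path at B3LYP-D3(BJ)/def2-SVP in the gas phase. On the same geometries it gives a 45.4 kcal/mol barrier in electronic energy above the minimum at the reactant end of the path at ωB97M-V/def2-TZVP//B3LYP-D3(BJ)/def2-SVP in the gas phase. On the height: the blind forecast of 40.0 kcal/mol for the barrier in electronic energy above the minimum at the reactant end of the path at B3LYP-D3(BJ)/def2-SVP in the gas phase came out 4.1 kcal/mol too low.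

How far along the bond changes does that top lie? In the calculation the transition state comes at 50% of the stretch of the path in which the bonds change. On its position: the blind forecast that the transition state would be late does not hold: judged by how far the bond changes have come, the transition state is central.

Next, look at the same two carbons close to the ring end. There at 98% of the stretch of the path in which the bonds change the electronic energy at B3LYP-D3(BJ)/def2-SVP in the gas phase is 24.4 kcal/mol above the minimum at the reactant end of the path, with C1-C4 at 1.70 Å (bond order 0.86).

The remaining question is how the four bond changes are spread over the path. On that: the blind forecast that the path would run in one stage holds: along the path the bonds change in one stage.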